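`C/[N:6]=[N+:3](\C)[N-:7]c1cccc(F)c1.FC(F)(F)[C:9]#[CH:8]`

We have two bonds to make, N6-C8 and N7-C9, and here is the reaction on the board: `C/[N:6]=[N+:3](\C)[N-:7]c1cccc(F)c1.FC(F)(F)[C:9]#[CH:8]>>C[N:6]1[N:3](C)[N:7](c2cccc(F)c2)[C:9](C(F)(F)F)=[CH:8]1`. Nothing on our list has to be broken outright. N6-N3 drops to a single bond, and C8-C9 goes from a triple bond, as drawn, to a double bond. As drawn, from left to right, this step is a 1,3-dipolar cycloaddition of an azimine to an alkyne.

Let us read the left-hand side slowly. N3 stands in the middle of a chain of three nitrogens, with N6 on one side and N7 on the other. Each of the three carries one group: a methyl group on N6, a methyl group on N3, and a fluorophenyl ring on N7. The formal charges are drawn on N3, positive, and on N7, negative. In the second partner, C8 bears a hydrogen and C9 bears the trifluoromethyl group.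

Now the right-hand side. The drawing has no formal charges there, and the three nitrogens stand in a ring of five atoms with C9 and C8. N6 is joined to C8 and N7 is joined to C9, so the trifluoromethyl group ends up on the ring carbon next to the nitrogen with the fluorophenyl ring, and C8 keeps its hydrogen.

That is all the drawing tells us, and it leaves the open questions. How high does the path climb from the two partners? Where on the path does the transition state lie? How many stages does the path have?

Before any numbers go up, we fix our terms. What follows is electronic energy at B3LYP-D3(BJ)/def2-SVP in the gas phase wherever nothing else is named, with each barrier counted from the complex of the two partners. By bond order is meant the Wiberg bond order in the IAO basis.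

Our eyes go to N6 and C8, and to N7 and C9. 24% into the stretch of the path in which the bonds change, the electronic energy at B3LYP-D3(BJ)/def2-SVP in the gas phase stands at 12.1 kcal/mol above the complex of the two partners; N6-C8 is 2.28 Å long (bond order 0.17), N7-C9 is 2.52 Å long (0.12).

Where, then, is the transition state on this stretch? The transition state lies at 44% of the stretch of the path in which the bonds change. Judged by how far the bond changes have come, the transition state is early.

And how high is that saddle point? The calculation finds a barrier of 14.2 kcal/mol in electronic energy above the complex of the two partners at B3LYP-D3(BJ)/def2-SVP in the gas phase. Right beside it we write a barrier of 16.3 kcal/mol in electronic energy above the complex of the two partners at ωB97M-V/def2-TZVP//B3LYP-D3(BJ)/def2-SVP in the gas phase.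

How many stages are there on the way? The path has a single stage.

Back to the same two pairs of atoms, N6 with C8 and N7 with C9. 50% into the stretch of the path in which the bonds change, the electronic energy at B3LYP-D3(BJ)/def2-SVP in the gas phase stands at 13.7 kcal/mol above the complex of the two partners; N6-C8 is 1.91 Å long (bond order 0.50), N7-C9 is 2.29 Å long (0.30).

At 50% of that stretch the path is not yet at its end: the energy there lies 74.1 kcal/mol above the minimum at the product end of the path. The step as drawn comes out with a reaction energy in electronic energy between the minima at the two ends of the path at B3LYP-D3(BJ)/def2-SVP in the gas phase that comes to -60.4 kcal/mol.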